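`[CH3:8][OH:9].C1COC([C:2](C2CC2)=[O:3])O1`

The carbonyl carbon C2 in `O=C(C1CC1)C1OCCO1` carries two rings. One is a three-membered carbon ring. The other is a five-membered ring with two oxygens, and its ring carbon bound to the carbonyl group stands between those oxygens. Across from this ketone stands `[CH3:8][OH:9]`, in which C8 carries three hydrogens and O9 carries one.

Written out with labels, the step is `[CH3:8][OH:9].C1COC([C:2](C2CC2)=[O:3])O1>>[CH2:8]=[O:9].C1COC([C@H:2](C2CC2)[OH:3])O1`. H8 travels from C8 to C2, and H9 travels from O9 to O3. Two bonds form, H8-C2 and H9-O3, and two break, H8-C8 and O9-H9. C8-O9 gains double-bond character, and C2-O3 drops to a single bond.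

As drawn, from left to right, this step is an uncatalysed transfer of two hydrogens from an alcohol to a carbonyl group.

How high is the saddle point between these two ends, and does one number say it? Barriers are counted from the separated molecules; unless something else is named they are given in electronic energy, in the gas phase, at ωB97M-V/def2-TZVP//B3LYP-D3(BJ)/def2-SVP. The calculation finds a barrier of 29.1 kcal/mol in electronic energy above the separated molecules at ωB97M-V/def2-TZVP//B3LYP-D3(BJ)/def2-SVP in the gas phase.

What happens to this number once the vibrations enter? Zero-point energy is the vibrational energy that a molecule keeps even in its lowest state. Counted with this term, the step has a barrier of 26.5 kcal/mol in electronic energy with zero-point energy above the separated molecules at ωB97M-V/def2-TZVP//B3LYP-D3(BJ)/def2-SVP in the gas phase. Going from electronic energy to electronic energy with zero-point energy at B3LYP-D3(BJ)/def2-SVP in the gas phase lowers the barrier, counted from the separated molecules, by 2.6 kcal/mol.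

And in enthalpy? Here the step stands at a barrier of 25.4 kcal/mol in enthalpy above the separated molecules at ωB97M-V/def2-TZVP//B3LYP-D3(BJ)/def2-SVP in the gas phase. Going from electronic energy to enthalpy at B3LYP-D3(BJ)/def2-SVP in the gas phase lowers the barrier, counted from the separated molecules, by 3.7 kcal/mol.

Where does free energy place the same saddle point? The harmonic treatment comes first, with a barrier of 39.0 kcal/mol in free energy (harmonic, 1 atm) above the separated molecules at ωB97M-V/def2-TZVP//B3LYP-D3(BJ)/def2-SVP in the gas phase. Going from electronic energy to free energy (harmonic, 1 atm) at B3LYP-D3(BJ)/def2-SVP in the gas phase raises the barrier, counted from the separated molecules, by 9.9 kcal/mol.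

How much hangs on the treatment of the low modes? The step now shows a barrier of 39.1 kcal/mol in free energy (low modes after Grimme, 1 atm) above the separated molecules at ωB97M-V/def2-TZVP//B3LYP-D3(BJ)/def2-SVP in the gas phase. Going from electronic energy to free energy (low modes after Grimme, 1 atm) at B3LYP-D3(BJ)/def2-SVP in the gas phase raises the barrier, counted from the separated molecules, by 10.0 kcal/mol.

What does the standard state do? The harmonic treatment then comes to a barrier of 37.1 kcal/mol in free energy (harmonic, 1 M) above the separated molecules at ωB97M-V/def2-TZVP//B3LYP-D3(BJ)/def2-SVP in the gas phase. With the low modes treated as before, the step has a barrier of 37.2 kcal/mol in free energy (low modes after Grimme, 1 M) above the separated molecules at ωB97M-V/def2-TZVP//B3LYP-D3(BJ)/def2-SVP in the gas phase.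

Do the same geometries give the same barrier at other levels? In the calculation, on the geometries optimised at B3LYP-D3(BJ)/def2-SVP, the saddle point's and those of the minima on both sides, the barrier in electronic energy above the separated molecules in the gas phase comes to 19.5 kcal/mol at B3LYP-D3(BJ)/def2-SVP, 26.1 kcal/mol at B3LYP-D3(BJ)/def2-TZVP, 26.4 kcal/mol at M06-2X/6-31G(d) and 29.1 kcal/mol at ωB97M-V/def2-TZVP. Against the level of the geometries, going from B3LYP-D3(BJ)/def2-SVP to B3LYP-D3(BJ)/def2-TZVP//B3LYP-D3(BJ)/def2-SVP, in electronic energy in the gas phase, raises the barrier, counted from the separated molecules, by 6.6 kcal/mol. Likewise, going from B3LYP-D3(BJ)/def2-SVP to M06-2X/6-31G(d)//B3LYP-D3(BJ)/def2-SVP, in electronic energy in the gas phase, raises the barrier, counted from the separated molecules, by 6.9 kcal/mol.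

Where does the step lead? The path has a reaction energy of 6.7 kcal/mol in electronic energy between the minima at the two ends of the path at B3LYP-D3(BJ)/def2-SVP in the gas phase. The step shows a reaction energy of 6.3 kcal/mol in electronic energy between the minima at the two ends of the path at ωB97M-V/def2-TZVP//B3LYP-D3(BJ)/def2-SVP in the gas phase.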